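I start with the drawing. The ketone is `C[C:6](=[O:3])c1cc(F)cc(F)c1`. Its carbon C6 carries a methyl group, the ring and O3. The alcohol is `[CH3:7][OH:9]`, with H7 on C7 and H9 on O9. The step as drawn is `[CH3:7][OH:9].C[C:6](c1cc(F)cc(F)c1)=[O:3]>>[CH2:7]=[O:9].C[C@H:6](c1cc(F)cc(F)c1)[OH:3]`. H7 moves from C7 to C6, and H9 moves from O9 to O3. So H7-C6 and H9-O3 form, while H7-C7 and O9-H9 break. The second ketone is `C[C:6](=[O:3])c1c(F)c(F)c(F)c(F)c1F`. That ring is the one change. It sits directly on C6, an atom that gains a bond. The 3,5-difluorophenyl ring has its two fluorines at the meta positions. The pentafluorophenyl ring also has fluorines at both ortho positions.

What would that do? The forecaster reasoned that C6 would have to accept hydride character. It reasoned that draining electron density from C6 would make a better acceptor. The forecaster expected meta fluorines to do this moderately and the pentafluorophenyl ring to do it far more strongly. It argued that ortho fluorines would twist the carbonyl out of conjugation with the ring. The forecaster concluded that the pentafluorophenyl member would have the lower barrier. It expected the extra fluorines and the lost conjugation to set the size of the gap.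

Now the barriers. Unless something else is named, an energy here is an electronic energy at ωB97M-V/def2-TZVP on geometries from B3LYP-D3(BJ)/def2-SVP in the gas phase and a barrier is counted from the separated molecules. The blind forecast that the pentafluorophenyl member would have the lower barrier holds: the barrier in electronic energy above the separated molecules at ωB97M-V/def2-TZVP//B3LYP-D3(BJ)/def2-SVP in the gas phase for the pentafluorophenyl member, 32.2 kcal/mol, is lower than that for the 3,5-difluorophenyl member, 33.6 kcal/mol. I write the spacing down plainly. The barrier in electronic energy above the separated molecules at ωB97M-V/def2-TZVP//B3LYP-D3(BJ)/def2-SVP in the gas phase of the 3,5-difluorophenyl member lies 1.4 kcal/mol above that of the pentafluorophenyl member. As for the size of that gap, the blind forecast of 3.0 kcal/mol for the gap by which the pentafluorophenyl member would lie below the other, both barriers taken in electronic energy above the separated molecules at ωB97M-V/def2-TZVP//B3LYP-D3(BJ)/def2-SVP in the gas phase, came out 1.6 kcal/mol too large, which counts as a hit.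

I move to the transition states. The bond orders are of Wiberg's kind, in the IAO basis, at B3LYP-D3(BJ)/def2-SVP. The transition state is central in both members. The ring sits on C6, so I begin with the hydrogen arriving there. The optimised structures have 1.36 Å for H7-C6 and 1.13 Å for H9-O3 and 1.33 Å for H7-C7 and 1.26 Å for O9-H9 at the transition state of the 3,5-difluorophenyl member. Beside that stand 1.35 Å for H7-C6 and 1.16 Å for H9-O3 and 1.33 Å for H7-C7 and 1.22 Å for O9-H9 at the transition state of the pentafluorophenyl member. The two members are about the same in the H7-C6 distance, the H7-C7 distance, the mean share of their change in bond order that the four forming and breaking bonds have made and the synchronicity, all at the transition state. I check the balance around H7. H7-C7 and H7-C6 are about equally far along at the transition state of the 3,5-difluorophenyl member, and H7-C7 and H7-C6 are about equally far along at the transition state of the pentafluorophenyl member.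

Now H9, moving between the two oxygens. O9-H9 at the transition state of the 3,5-difluorophenyl member, 1.26 Å, is longer than that bond at the transition state of the pentafluorophenyl member, 1.22 Å. I check that pair too. H9-O3 and O9-H9 are about equally far along at the transition state of the 3,5-difluorophenyl member, and H9-O3 and O9-H9 are about equally far along at the transition state of the pentafluorophenyl member. One cross-check links the two hydrogens. At the transition state of the pentafluorophenyl member, O9-H9 and H7-C6 are about equally far along.

Where does the step end? The reaction energy in electronic energy between the separate, relaxed molecules of the two sides at ωB97M-V/def2-TZVP//B3LYP-D3(BJ)/def2-SVP in the gas phase for the 3,5-difluorophenyl member, 8.8 kcal/mol, is higher than that for the pentafluorophenyl member, 4.5 kcal/mol. One pair of barriers remains. The barrier in electronic energy above the separated molecules at B3LYP-D3(BJ)/def2-SVP in the gas phase for the 3,5-difluorophenyl member, 25.0 kcal/mol, is higher than that for the pentafluorophenyl member, 23.5 kcal/mol.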